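`C=C[C:2]#[N+:1][O-:6].c1coc([C:8]#[N:4])n1`

What has to be made and what has to be undone among C2, N1, O6, C8 and N4 in `C=C[C:2]#[N+:1][O-:6].c1coc([C:8]#[N:4])n1>>C=C[c:2]1[n:1][o:6][c:8](-c2ncco2)[n:4]1`? As drawn, from left to right, this step is a 1,3-dipolar cycloaddition of a nitrile oxide to a nitrile.

Two bonds form. C2-N4 joins the carbon of the nitrile oxide to the nitrogen of the nitrile, and O6-C8 joins the oxygen of the nitrile oxide to the carbon of the nitrile. As drawn, nothing breaks outright. What gives way is multiple bonding: C2-N1 is drawn triple in `C=C[C:2]#[N+:1][O-:6]`, N4-C8 is drawn triple in `N#Cc1ncco1`, and neither stays triple in `C=C[c:2]1[n:1][o:6][c:8](-c2ncco2)[n:4]1`. N1-O6 is drawn single on both sides of the arrow, and it stays in the product as a bond of the new ring.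

Now the partners, atom by atom. In the nitrile oxide, the reacting atoms run C2, N1, O6, with a formal plus charge on N1 and a formal minus charge on O6. O6 is terminal and carries nothing else. C2 bears a vinyl group, and the double bond of that group is drawn unchanged on both sides. In the nitrile, N4 is the terminal atom of the cyano group, and C8 is bonded directly to an oxazole ring. The ring carbon attached to C8 stands between the ring oxygen and the ring nitrogen of the oxazole, so C8 has both of those heteroatoms close by. The oxazole ring has five atoms and is drawn the same in the reactant and in the product.

In the product, the two formal charges are gone. The new ring is an oxadiazole with five atoms, running C2, N1, O6, C8, N4 and back to C2. Its C2 still bears the vinyl group, and its C8 still bears the oxazole ring. N1 and N4 carry no substituent, and O6 is now bonded to both N1 and C8.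

Between the two ends stands one saddle point, where the reacting atoms C2, N1, O6, C8 and N4 form a ring of five atoms.

A bond's progress is the share made of its change in Wiberg bond order from end to end of the path; the energies, electronic, in the gas phase, at B3LYP-D3(BJ)/def2-SVP, count from the complex of the two partners. 17.0 kcal/mol is the barrier, -48.8 kcal/mol the reaction energy. The saddle point has C2-N4 at 2.05 Å (bond order 0.31) and O6-C8 at 2.22 Å (bond order 0.22). At the saddle point the two forming bonds have come 22% of their way on the mean; its class, 59 steps computed alike, has a median of 21%, with eight of ten from 19% to 23%: this step lies at the upper edge of that span, within a point of its end. Halved at the median of their reaction energies, -52.5 kcal/mol, these steps show a median of 20% at the saddle points of the more downhill half and of 22% in the other half: in this class the bonds have come less far at the saddle points of the more downhill steps; this step is of the less downhill half. Three classes computed alike, in the order of their median reaction energies, each with that median and with the median of how far the bonds have come at its saddle points: this step's own class, 59 steps: -52.5 kcal/mol, 21%; 701 steps of the kind a 1,3-dipolar cycloaddition of a nitrile sulfide to an alkene: -34.9 kcal/mol, 27%; 495 steps of the kind a cheletropic loss of sulfur dioxide from a 3-sulfolene to a diene: +1.0 kcal/mol, 54%. On a next step of this step's class allow for 2 points to either side of the class's median: eight of ten or more of its steps lie within that; less far the more downhill that next step is. At the more reliable ωB97M-V/def2-TZVP the median reaction energy for the 1,3-dipolar cycloaddition of a nitrile sulfide to an alkene would be about -45 kcal/mol in place of -34.9 kcal/mol. At ωB97M-V/def2-TZVP the median reaction energy for the cheletropic loss of sulfur dioxide from a 3-sulfolene to a diene would be about +14 kcal/mol in place of +1.0 kcal/mol.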